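`Br[C:9]([CH:2]=[CH2:7])=[CH2:6].C/[N:5]=[CH:8]/c1cccc(Cl)c1`

One position varies: the group on C8. I try six groups there: 3-chlorophenyl, pentafluorophenyl, 3,5-difluorophenyl, 3-furyl, 3-nitrophenyl and propyl.

I draw the 3-chlorophenyl case whole: `Br[C:9]([CH:2]=[CH2:7])=[CH2:6].C/[N:5]=[CH:8]/c1cccc(Cl)c1>>C[N:5]1[CH2:6][C:9](Br)=[CH:2][CH2:7][C@@H:8]1c1cccc(Cl)c1`. The diene is `[CH2:7]=[CH:2][C:9](=[CH2:6])Br`, with bromine on C9. The imine is `C/[N:5]=[CH:8]/c1cccc(Cl)c1`, with its double bond between C8 and N5. Now I read the changes off the drawing. Two bonds form: C7-C8 and C6-N5. C8-N5 drops to a single bond. C7-C2 drops to a single bond. C9-C6 drops to a single bond. C2-C9 rises to a double bond. At the transition state the reacting atoms form a ring of six atoms. All six members share this.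

What differs sits directly on C8, and C8 is a reacting atom. The group stands on the carbon that takes the new bond to C7. The diene stays the same throughout.

I sort the groups as drawn. Four are phenyl rings. 3-chlorophenyl and 3-nitrophenyl each carry one substituent on the ring, 3,5-difluorophenyl carries two fluorines, and pentafluorophenyl carries five. 3-furyl is a five-membered ring with an oxygen in it. Propyl is an open chain.

Two questions stand open. How high is each barrier? What else changes from group to group alongside it?

Energies come in here. Unless something else is named, an energy here is an electronic energy at ωB97M-V/def2-TZVP on geometries from B3LYP-D3(BJ)/def2-SVP in the gas phase and a barrier is counted from the separated molecules. I line up the barriers. In rising order of the barrier in electronic energy above the separated molecules at ωB97M-V/def2-TZVP//B3LYP-D3(BJ)/def2-SVP in the gas phase: the pentafluorophenyl member, 23.3 kcal/mol; the 3-nitrophenyl member, 25.0 kcal/mol, and the 3,5-difluorophenyl member, 25.2 kcal/mol, and the 3-furyl member, 25.2 kcal/mol, and the 3-chlorophenyl member, 25.3 kcal/mol, and the propyl member, 26.0 kcal/mol, about the same. Across the series I get a range of 2.7 kcal/mol between the lowest and the highest value of the barrier in electronic energy above the separated molecules at ωB97M-V/def2-TZVP//B3LYP-D3(BJ)/def2-SVP in the gas phase in the series.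

Next question: what about the reaction energy? I take one group of each drawn kind. For a phenyl ring I have a reaction energy for the pentafluorophenyl member of -35.8 kcal/mol in electronic energy between the separate, relaxed molecules of the two sides at ωB97M-V/def2-TZVP//B3LYP-D3(BJ)/def2-SVP in the gas phase. Then comes a reaction energy for the 3-furyl member of -33.0 kcal/mol in electronic energy between the separate, relaxed molecules of the two sides at ωB97M-V/def2-TZVP//B3LYP-D3(BJ)/def2-SVP in the gas phase. For the open chain there is a reaction energy for the propyl member of -34.6 kcal/mol in electronic energy between the separate, relaxed molecules of the two sides at ωB97M-V/def2-TZVP//B3LYP-D3(BJ)/def2-SVP in the gas phase.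

Now bonds and charges. The charges are IAO charges and the bond orders are of Wiberg's kind, in the IAO basis, at B3LYP-D3(BJ)/def2-SVP. How far has C6-N5 come at the transition state? In rising order of the share of its change in bond order that C6-N5 has made at the transition state: the propyl member, 45%; the 3,5-difluorophenyl member, 53%, and the 3-chlorophenyl member, 55%, and the 3-nitrophenyl member, 55%, and the pentafluorophenyl member, 57%, and the 3-furyl member, 58%, about the same.

I move to the other new bond, C7-C8, and take the groups in pairs. C7-C8 has made 21% of its change in bond order at the transition state of the pentafluorophenyl member, and C7-C8 has made 26% of its change in bond order at the transition state of the 3,5-difluorophenyl member. Next, C7-C8 has made 19% of its change in bond order at the transition state of the 3-furyl member, and C7-C8 has made 24% of its change in bond order at the transition state of the 3-chlorophenyl member. Then C7-C8 has made 24% of its change in bond order at the transition state of the 3-nitrophenyl member, and C7-C8 has made 36% of its change in bond order at the transition state of the propyl member.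

Which of the two new bonds has come further in a ring member? I check two of them. C6-N5 is further along than C7-C8 at the transition state of the pentafluorophenyl member. Also, at the transition state of the 3-furyl member, C7-C8 is less advanced than C6-N5.

One atom of the new ring remains to look at: the nitrogen. I read N5 with a charge of -0.18 e at the transition state of the pentafluorophenyl member, N5 with a charge of -0.20 e at the transition state of the 3-furyl member and N5 with a charge of -0.25 e at the transition state of the propyl member.

Where on the path do these saddle points stand? I ask it of the same two kinds of group, a phenyl ring and the open chain. The transition state of the pentafluorophenyl member is early, and the transition state of the propyl member is central.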